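A ring of six atoms carries the reaction of this series, written for the 3-pyridyl member as `Cl/[CH:5]=[CH:3]/[CH:9]=[CH2:2].c1cncc(C[CH:8]=[O:6])c1>>Cl[C@@H:5]1[CH:3]=[CH:9][CH2:2][O:6][C@H:8]1Cc1cccnc1`. The diene `[CH2:2]=[CH:9]/[CH:3]=[CH:5]/Cl` supplies four of the ring atoms, C5, C3, C9 and C2, and the aldehyde `[O:6]=[CH:8]Cc1cccnc1` supplies the other two, C8 and O6. Around the ring the atoms run C5, C3, C9, C2, O6, C8. Two bonds form in the same step, C5-C8 and C2-O6. C8-O6 drops to a single bond. C5-C3 and C9-C2 each drop to a single bond, and C3-C9 rises to a double bond. The chlorine stays on C5 and the side chain of the aldehyde stays on C8, which gives the product `Cl[C@@H:5]1[CH:3]=[CH:9][CH2:2][O:6][C@H:8]1Cc1cccnc1`, a six-membered ring holding one oxygen, with its double bond between C3 and C9.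

Nine members share the diene and these labels. They differ in one place: the group on the methylene carbon attached to C8. That group stands one carbon away from the ring of reacting atoms, and no bond to it forms or breaks as drawn. Seven members carry a ring on that methylene. Two of these rings hold a nitrogen: in the 3-pyridyl member it lies two bonds from the ring carbon bearing the methylene, and in the 4-pyridyl member, with the aldehyde `O=CCc1ccncc1`, it stands opposite that carbon. Five are phenyl rings with halogen. The 4-bromophenyl and 4-fluorophenyl members have their halogen opposite the ring carbon bearing the methylene, the 3-fluorophenyl member has its fluorine next but one to that carbon, and the 3,5-difluorophenyl member has two fluorines in such places. In the aldehyde `O=CCc1c(F)c(F)c(F)c(F)c1F` of the pentafluorophenyl member, every ring hydrogen is replaced by fluorine. The remaining two members carry an open group: the fluoro member `O=CCF` has one fluorine atom on the methylene, and the dimethylcarbamoyl member `CN(C)C(=O)CC=O` has a carbonyl carbon bearing a dimethylamino group.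

How high is the climb to the transition state across these groups, and which other quantity changes along with it? Energies are given in electronic energy at ωB97M-V/def2-TZVP//B3LYP-D3(BJ)/def2-SVP in the gas phase and a barrier is counted from the separated molecules, unless something else is named. The members are compared by their exo transition states, and the endo ones are left out. The calculation places the nine members in rising order of the barrier in electronic energy above the separated molecules at ωB97M-V/def2-TZVP//B3LYP-D3(BJ)/def2-SVP in the gas phase: the dimethylcarbamoyl member, 22.5 kcal/mol; the 3,5-difluorophenyl member, 23.6 kcal/mol, and the 4-bromophenyl member, 23.6 kcal/mol, and the 4-pyridyl member, 23.6 kcal/mol, and the 3-fluorophenyl member, 23.9 kcal/mol, and the 3-pyridyl member, 24.0 kcal/mol, and the 4-fluorophenyl member, 24.0 kcal/mol, and the fluoro member, 24.5 kcal/mol, about the same; the pentafluorophenyl member, 26.7 kcal/mol. The series spans a range of 4.2 kcal/mol between the lowest and the highest value of the barrier in electronic energy above the separated molecules at ωB97M-V/def2-TZVP//B3LYP-D3(BJ)/def2-SVP in the gas phase in the series.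

The bond orders are of Wiberg's kind, in the IAO basis, at B3LYP-D3(BJ)/def2-SVP. How far have the two new bonds come at the transition state? In the calculation, C5-C8 stands at 47% of its change in bond order at the transition state of the dimethylcarbamoyl member, and C2-O6 stands at 39% of its change in bond order. Of that same structure, the transition state of the dimethylcarbamoyl member is central. Turning to the group of a single atom, the two forming bonds have made 40% of their change in bond order on average at the transition state of the fluoro member, and the transition state of the fluoro member is early. With five fluorines on the ring, C5-C8 stands at 42% of its change in bond order at the transition state of the pentafluorophenyl member, and C2-O6 stands at 41% of its change in bond order. Here at the transition state of the pentafluorophenyl member, C5-C8 and C2-O6 are about equally far along, and the transition state of the pentafluorophenyl member is central. How evenly do the two bonds change? The optimised structures give a synchronicity of 0.92 at the transition state of the dimethylcarbamoyl member, a synchronicity of 0.94 at the transition state of the fluoro member and a synchronicity of 0.99 at the transition state of the pentafluorophenyl member.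

Now a length, the gap across the new carbon-carbon bond. The same three structures have C5-C8 measuring 2.07 Å at the transition state of the dimethylcarbamoyl member, C5-C8 measuring 2.11 Å at the transition state of the fluoro member and C5-C8 measuring 2.15 Å at the transition state of the pentafluorophenyl member. Three of the phenyl members with fluorine show C5-C8 measuring 2.09 Å at the transition state of the 3-fluorophenyl member, C5-C8 measuring 2.09 Å at the transition state of the 3,5-difluorophenyl member and C5-C8 measuring 2.09 Å at the transition state of the 4-fluorophenyl member. The remaining three structures come to C5-C8 measuring 2.09 Å at the transition state of the 4-pyridyl member, C5-C8 measuring 2.09 Å at the transition state of the 3-pyridyl member and C5-C8 measuring 2.09 Å at the transition state of the 4-bromophenyl member. Does the C5-C8 distance at the transition state go along with the barrier? Among the nine members, in every pair that differs in both, the lower barrier in electronic energy above the separated molecules at ωB97M-V/def2-TZVP//B3LYP-D3(BJ)/def2-SVP in the gas phase goes with the shorter C5-C8 distance at the transition state; in six further pairs the barrier differs though that distance does not.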